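`[CH:2]#[CH:9].C1CC([S:8][OH:3])C1>>C1CC([S@:8]([CH:9]=[CH2:2])=[O:3])C1`

`[CH:2]#[CH:9].FC(F)(F)c1ccc([S:8][OH:3])cc1>>FC(F)(F)c1ccc([S@@:8]([CH:9]=[CH2:2])=[O:3])cc1`

The two reactions shown share their class: either one, taken from left to right as drawn, is a syn addition of a sulfenic acid to an alkyne over five centres, giving the vinyl sulfoxide.

The single change between the two structures is the group on S8: a cyclobutyl group in the cyclobutyl member, a 4-(trifluoromethyl)phenyl group in the 4-(trifluoromethyl)phenyl member. The left-hand side of each reaction holds two separate molecules: the alkyne, with C2 and C9 joined by a triple bond, and a sulfenic acid, in which S8 carries O3 and O3 carries H3. The right-hand side holds one molecule, the vinyl sulfoxide, in which S8 carries O3, the vinyl unit through C9, and the varied group. In both reactions the right-hand side has two bonds absent from the left-hand side, C2-H3 and C9-S8, and O3-H3 is gone. C2-C9 is drawn as a double bond on the right-hand side. The bond between sulfur and oxygen is drawn single on the left-hand side and double on the right-hand side. The varied group stands directly on S8, an atom whose bonds change, on both sides of each reaction. In the cyclobutyl member a carbon of the four-membered ring is attached to S8. In the 4-(trifluoromethyl)phenyl member a carbon of the benzene ring is attached to S8, and the trifluoromethyl group stands on the ring carbon para to that one.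

Reaction energies are ranked with their signs, the more negative being the lower, and not ranked at 1.0 kcal/mol or less apart; only the medium changes; the reaction energies stay electronic and at B3LYP-D3(BJ)/def2-SVP; the four numbers rest on the structures optimised in the gas phase; right-hand side less left-hand side, taken between the separate, relaxed molecules of the two sides: that is either member's reaction energy. Taken in the gas phase, the reaction energy is -29.4 kcal/mol in the cyclobutyl member's case and -25.3 kcal/mol in the 4-(trifluoromethyl)phenyl member's; the difference comes to 4.1 kcal/mol, and the lower value belongs to the cyclobutyl member. The reaction energies in a conductor-like polarizable continuum model of acetonitrile are -28.1 kcal/mol (the cyclobutyl member) and -23.4 kcal/mol (the 4-(trifluoromethyl)phenyl member); the difference comes to 4.7 kcal/mol, and the lower value belongs to the cyclobutyl member. The difference, the 4-(trifluoromethyl)phenyl member's reaction energy less the cyclobutyl member's, is what a formal exchange would cost or give: the 4-(trifluoromethyl)phenyl member's reaction forwards together with the cyclobutyl member's backwards. As the medium changes, the cyclobutyl member's reaction energy shifts by +1.3 kcal/mol, the 4-(trifluoromethyl)phenyl member's by +1.9 kcal/mol; the difference reads +4.1 kcal/mol in the gas phase and +4.7 kcal/mol in the conductor-like model of acetonitrile and so changes by 0.6 kcal/mol. The count for this class covers 217 pairs built from 172 reactions: this change of medium shifts a reaction energy by 0.7 kcal/mol and the difference within a pair by 0.5 kcal/mol, median sizes; in eight pairs out of ten the difference changes by at most 0.9 kcal/mol; of 144 pairs with a lower member in the gas phase, that member is still the lower in the conductor-like model of acetonitrile in 133, the other one in none, and the call is too close in 11; this pair was itself counted. On a further pair from this class, estimate the difference in the conductor-like model of acetonitrile by the one in the gas phase; eight times out of ten the two lie within 0.9 kcal/mol; the ranking is kept in 133 of 144 ranked pairs; the 0.5 kcal/mol of a difference compares with 0.7 kcal/mol for a reaction energy on its own: larger, though not double; agreement between the two settings is counted; the accuracy of the continuum model is a separate matter. For this pair the rule is off by 0.6 kcal/mol, a miss within the 0.9 kcal/mol that covers eight pairs in ten; and the cyclobutyl member keeps the lower reaction energy from the gas phase to the conductor-like model of acetonitrile.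

How often such an estimate holds was counted on some computed cases of the class; for further cases it may hold less often.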